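`N#CC[C:6]1([F:8])[N:1]=[N:7]1>>N#CC[C:6][F:8].[N:1]#[N:7]`

`CCCC[C:6]1([F:8])[N:1]=[N:7]1>>CCCC[C:6][F:8].[N:1]#[N:7]`

One class holds both reactions shown: taken from left to right as drawn, either one is a loss of dinitrogen from a diazirine to a carbene.

The cyano member and the propyl member share one core. The left-hand side of each holds a diazirine, a three-membered ring of one carbon atom and two nitrogen atoms, whose ring carbon carries a fluorine atom and a methylene group. In the labels of the drawing, the ring carbon is C6, the ring nitrogens are N1 and N7, and the fluorine is F8. The right-hand side of each holds two separate molecules: dinitrogen, made of N1 and N7, and a carbene centred on C6. The bonds C6-N1 and C6-N7 are gone on that side. N1-N7, a double bond on the left, is a triple bond on the right. The one group changed is attached to the methylene carbon: a cyano group in the cyano member, a propyl group in the propyl member. On both sides, that methylene carbon separates it from C6.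

The reaction energies compared are electronic ones, from the single level B3LYP-D3(BJ)/def2-SVP; in the solvent model no structure is relaxed again: reactants and products stand as optimised in the gas phase; lower means further towards the negative; at 1.0 kcal/mol or less apart, two reaction energies are too close to call; for both members the reaction energy is taken between the separate, relaxed molecules of the two sides, right-hand side less left-hand side.

In the gas phase, 12.1 kcal/mol is computed as the reaction energy of the cyano member, 14.0 kcal/mol as that of the propyl member; the cyano member's reaction energy is the lower of the two, by 1.9 kcal/mol.

The cyano member's reaction energy in a conductor-like polarizable continuum model of toluene amounts to 11.2 kcal/mol, the propyl member's to 13.3 kcal/mol; the difference comes to 2.1 kcal/mol, and the lower value belongs to the cyano member.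

The difference, the propyl member's reaction energy less the cyano member's, is what a formal exchange would cost or give: the propyl member's reaction forwards together with the cyano member's backwards.

From the gas phase to the conductor-like model of toluene, -0.9 kcal/mol is the shift of the cyano member's reaction energy and -0.7 kcal/mol that of the propyl member's: the difference goes from +1.9 kcal/mol to +2.1 kcal/mol, a change of 0.2 kcal/mol.

The count for this class covers 75 pairs built from 57 reactions: this change of medium shifts a reaction energy by 0.9 kcal/mol and the difference within a pair by 0.1 kcal/mol, median sizes; in eight pairs out of ten the difference changes by at most 0.3 kcal/mol; 55 pairs can be ranked in the gas phase, and in the conductor-like model of toluene the ranking is unchanged in 54, reversed in none and lost, as too close, in 1; the pairs counted for the class include this pair.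

In the case of one more pair from this class, the difference in the gas phase serves as the estimate in the conductor-like model of toluene, to within 0.3 kcal/mol eight times out of ten; of the 55 ranked pairs the ranking survives in 54; one reaction energy alone shifts by 0.9 kcal/mol in the median, at least double the 0.1 kcal/mol of a difference; whether the continuum model is right in itself, these counts do not say.

In this pair the difference changes by 0.2 kcal/mol, within the rule's 0.3 kcal/mol; and the cyano member keeps the lower reaction energy from the gas phase to the conductor-like model of toluene.

How often such an estimate holds was counted on some computed cases of the class; for further cases it may hold less often.

On the same geometries the more reliable ωB97M-V/def2-TZVP gives gas-phase reaction energies of +5.9 kcal/mol for the cyano member and +7.2 kcal/mol for the propyl member.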